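The groups on and next to the reacting atoms can be read off the reaction as drawn: `CC(C)C[C:8](=[O:9])[CH:3]=[C:10]=[O:1].CO[C:7]#[CH:6]>>CO[c:7]1[o:9][c:8](CC(C)C)[cH:3][c:10](=[O:1])[cH:6]1`. The step drawn here, read from left to right, is a [4+2] cycloaddition of an alpha-oxoketene with an alkyne to a 4H-pyran-4-one. In `CC(C)C[C:8](=[O:9])[CH:3]=[C:10]=[O:1]`, an isobutyl group sits on C8, the ketone carbon, which carries O9 as its carbonyl oxygen. C8 is also bonded to C3, a carbon bearing one hydrogen, and C3 is doubly bonded to C10, the ketene carbon. C10 bears no hydrogen and no alkyl group: its two neighbours are C3 and O1, with a double bond to each. The atoms O9, C8, C3 and C10 make up a chain of four, and the two reacting ends of that chain are O9 and C10. The partner `CO[C:7]#[CH:6]` is a terminal alkyne. C7 bears a methoxy group, attached through the methoxy oxygen, and C6 bears one hydrogen; these two carbons share the triple bond. Two bonds form, and each joins one end of the chain to one alkyne carbon. O9-C7 forms between the ketone oxygen and the methoxy-bearing carbon, and C10-C6 forms between the ketene carbon and the hydrogen-bearing alkyne carbon. Within the chain, O9-C8 drops to a single bond, C8-C3 rises to a double bond, and C3-C10 drops to a single bond. C7-C6, a triple bond as drawn in the alkyne, is a double bond as drawn in the product. The isobutyl and methoxy groups take part in none of these changes, and each stays on its carbon. The product `CO[c:7]1[cH:6][c:10](=[O:1])[cH:3][c:8](CC(C)C)[o:9]1` has a new six-membered ring of O9, C7, C6, C10, C3 and C8, in which C10 bears O1 as a ring carbonyl oxygen. B3LYP-D3(BJ)/def2-SVP for energies, geometries and harmonic frequencies alike, ideal gases at 298.15 K and 1 atm each; in this class two molecules meet at the saddle point, and barriers count from the separated molecules. From electronic to Gibbs free energy a barrier adds three changes: zero-point energy, thermal enthalpy, and entropy times minus the temperature. The barrier goes from 3.4 kcal/mol in electronic energy to 16.5 kcal/mol in free energy: by +13.1 kcal/mol. The entropy term alone comes to +12.3 kcal/mol: at the saddle point two molecules move as one unit, and free motion has turned into vibration. In the 239 reactions counted for this class the median correction is +12.7 kcal/mol, four in five from +11.4 kcal/mol to +13.9 kcal/mol; here it lies inside that range. A margin of 1.3 kcal/mol around the electronic barrier plus 12.7 kcal/mol took in at least four in five of these reactions: keep it for a further reaction. Here: 3.4 kcal/mol plus 12.7 kcal/mol makes 16.1 kcal/mol, against 16.5 kcal/mol computed: 0.4 kcal/mol apart, inside the margin. B3LYP-D3(BJ)/def2-SVP puts this step's electronic barrier too low: on the same geometries ωB97M-V/def2-TZVP gives 10.5 kcal/mol.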